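Let me take this one bond at a time. I start at the reactant end of the path, with the labelled molecule `C[C@@:2]1(c2cc(F)cc(F)c2)[CH2:3][C:6](=O)[O:1]1` in front of me. I read the ring off the drawing. It has four atoms: C2, C3, C6 and O1. C2 carries a methyl group and a difluorophenyl ring, and it is also bonded to C3 and O1. C3 is a methylene carbon between C2 and C6. C6 is the carbonyl carbon, bonded to C3 and O1. O1 links C6 back to C2.

Now the other end. The whole change is `C[C@@:2]1(c2cc(F)cc(F)c2)[CH2:3][C:6](=O)[O:1]1>>C[C:2](c1cc(F)cc(F)c1)=[CH2:3].O=[C:6]=[O:1]`. The products are the alkene `[CH2:3]=[C:2](C)c1cc(F)cc(F)c1` and carbon dioxide, `O=[C:6]=[O:1]`. I commit to the bookkeeping. Two ring bonds break: C3-C6 and C2-O1. C3-C2 rises to a double bond. O1-C6 rises to a double bond as well. The methyl group and the difluorophenyl ring stay on C2 throughout.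

That leaves three open questions. Where on the path does the transition state lie? How high is it? Do the two ring bonds break together or one after the other?

I fix my terms before I take any number. By bond order is meant the Wiberg bond order in the IAO basis. Unless something else is named, an energy here is an electronic energy at B3LYP-D3(BJ)/def2-SVP in the gas phase, and a barrier is counted from the minimum at the reactant end of the path.

The two ring bonds are what I watch. I take my first look on the climb. At 4% of the stretch of the path in which the bonds change the electronic energy at B3LYP-D3(BJ)/def2-SVP in the gas phase is 9.0 kcal/mol above the minimum at the reactant end of the path, with C3-C6 at 1.51 Å (bond order 0.94), C2-O1 at 1.67 Å (0.77).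

Next I go to the top of the climb. The transition state lies at 56% of the stretch of the path in which the bonds change, and judged by how far the bond changes have come, the transition state is central. Now for the height of that saddle point. The calculation gives a 32.5 kcal/mol barrier in electronic energy above the minimum at the reactant end of the path at B3LYP-D3(BJ)/def2-SVP in the gas phase. Right beside it stands a 39.3 kcal/mol barrier in electronic energy above the minimum at the reactant end of the path at ωB97M-V/def2-TZVP//B3LYP-D3(BJ)/def2-SVP in the gas phase.

I stay at the saddle point for one more question. Which of the two ring bonds has come further there? At the transition state, C3-C6 is less advanced than C2-O1.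

Past the top, I keep my eyes on the same two bonds on the way to the alkene and carbon dioxide. At 76% of the stretch of the path in which the bonds change the electronic energy at B3LYP-D3(BJ)/def2-SVP in the gas phase is 22.2 kcal/mol above the minimum at the reactant end of the path, with C3-C6 at 1.96 Å (bond order 0.29), C2-O1 at 2.39 Å (0.03).

One question is left, and I take it in two parts. Where does each ring bond reach the midpoint of its change? C2-O1 reaches half of its change at 37% of the stretch of the path in which the bonds change, and C3-C6 reaches half of its change at 64% of that stretch. How many stages does the path have? The path has a single stage. As for the sequence of the two breaks, along the path C3-C6 lags behind C2-O1.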